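`O=[S@@:7]1[O:6][CH2:9][CH:1]=[CH:4][C@H:3]1c1ccccc1F`

The ring of the reactant has six members: S7, O6, C9, C1, C4 and C3. S7 carries an exocyclic oxygen besides its ring neighbours O6 and C3. C3 bears one hydrogen and an aryl group with fluorine at the ortho position. O6 is joined to C9, a methylene carbon, and C9 is bonded to C1. C1 and C4 share the one carbon-carbon double bond of the ring, and C4 is bonded to C3.

The reaction as drawn is `O=[S@@:7]1[O:6][CH2:9][CH:1]=[CH:4][C@H:3]1c1ccccc1F>>O=[S:7]=[O:6].Fc1ccccc1/[CH:3]=[CH:4]\[CH:1]=[CH2:9]`. The step drawn here, read from left to right, is a retro-hetero-Diels-Alder loss of sulfur dioxide from a sultine to a diene.

On the right stand sulfur dioxide, `O=[S:7]=[O:6]`, and the diene `[CH2:9]=[CH:1]/[CH:4]=[CH:3]\c1ccccc1F`. Two bonds must break, C3-S7 and C9-O6. The aryl group stands on a carbon of the one, and the other starts from the methylene carbon. O6 and S7 stay bonded to each other and, with the exocyclic oxygen on S7, make up the sulfur dioxide. In the drawn diene, C3-C4 rises to a double bond and C1-C9 rises to a double bond, while C4-C1 drops to a single bond. O6-S7 gains double-bond character.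

The drawing gives no energies and no distances; those come from the calculation. Throughout, the level is B3LYP-D3(BJ)/def2-SVP in the gas phase and the energies are given in electronic energy, unless something else is named; a barrier is counted from the minimum at the reactant end of the path. For the bonds, bond orders are Wiberg bond orders in the IAO basis.

Attention goes to C3-S7 and C9-O6: 24% into the stretch of the path in which the bonds change, the electronic energy at B3LYP-D3(BJ)/def2-SVP in the gas phase stands at 9.4 kcal/mol above the minimum at the reactant end of the path; C3-S7 is 2.16 Å long (bond order 0.61), C9-O6 is 1.46 Å long (0.90). Along the whole stretch, the path runs in one stage.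

Where does the transition state lie? The transition state comes at 55% of the stretch of the path in which the bonds change. The reacting atoms form a ring of six atoms there, and the shape is endo.

How high is the barrier at this saddle point? The calculation gives a barrier in electronic energy above the minimum at the reactant end of the path at B3LYP-D3(BJ)/def2-SVP in the gas phase that comes to 22.7 kcal/mol. Beside it stands a barrier in electronic energy above the minimum at the reactant end of the path at ωB97M-V/def2-TZVP//B3LYP-D3(BJ)/def2-SVP in the gas phase that comes to 29.1 kcal/mol.

How far have the bond changes come at the transition state? Judged by how far the bond changes have come at the transition state, 57% on average (under 40% early, over 60% late), the transition state is central; the per cent of the stretch says where it lies on the way, which is another measure.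

Attention returns to C3-S7 and C9-O6: 99% into the stretch of the path in which the bonds change, the electronic energy at B3LYP-D3(BJ)/def2-SVP in the gas phase stands at 12.8 kcal/mol above the minimum at the reactant end of the path; C3-S7 is 2.75 Å long (bond order 0.08), C9-O6 is 2.58 Å long (0.05).

The point at 99% of that stretch is not the path's end: its energy stands 4.2 kcal/mol above the minimum at the product end of the path. The step carries a reaction energy of 8.6 kcal/mol in electronic energy between the minima at the two ends of the path at B3LYP-D3(BJ)/def2-SVP in the gas phase.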